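`COC(=O)[CH-:6][N+:8](=O)[O-].CC(C)/[CH:9]=[CH:7]/[N+:4](=O)[O-]`

Start with what hangs on the two carbons that will meet. C6 carries a nitro group on N8, a methyl ester group and one hydrogen, and the negative charge is drawn on it. C9 is an alkene carbon with an isopropyl group and one hydrogen; its partner C7 carries the second nitro group, on N4. The step as drawn is `COC(=O)[CH-:6][N+:8](=O)[O-].CC(C)/[CH:9]=[CH:7]/[N+:4](=O)[O-]>>COC(=O)[C@H:6]([N+:8](=O)[O-])[C@@H:9](C(C)C)[CH:7]=[N+:4]([O-])[O-]`. The step drawn here, read from left to right, is a conjugate addition to a nitroalkene. C6-C9 forms, C9-C7 drops to a single bond, C7-N4 rises to a double bond and the N=O bond on N4 drops to a single bond.

The forecaster reasoned that the ester and nitro groups on C6 should spread the charge, so it judged C6 to be a soft and fairly weak nucleophile. It expected the nitroalkene to be among the strongest neutral acceptors. The isopropyl group on C9 was thought to hinder the attack and to make that carbon a poorer target by donation. The forecaster concluded that these features should push the barrier up.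

For the energy of the whole step, the forecaster reasoned that swapping a carbon-carbon pi bond for a sigma bond should release a good deal of energy. It expected that gain to shrink because the nucleophile would give up the help of both its stabilising groups and because the product would hold two neighbouring tertiary carbons loaded with groups. The forecaster mistakenly judged the new anion to be about as stable as the starting one, whose charge is in fact better stabilised, by an ester as well as a nitro group. It concluded that the step should release energy, though only in moderate measure.

Now for the height of the climb. Unless something else is named, an energy here is an electronic energy at ωB97M-V/def2-TZVP on geometries from B3LYP-D3(BJ)/ma-def2-SVP (with p functions on hydrogen) in a conductor-like polarizable continuum model of dimethyl sulfoxide, and a barrier is counted from the separated molecules; the geometries were optimised in that medium too. For this saddle point the calculation gives a barrier in electronic energy above the separated molecules at ωB97M-V/def2-TZVP//B3LYP-D3(BJ)/ma-def2-SVP (with p functions on hydrogen) in a conductor-like polarizable continuum model of dimethyl sulfoxide that comes to 5.9 kcal/mol. The blind forecast of 14.0 kcal/mol for the barrier in electronic energy above the separated molecules at ωB97M-V/def2-TZVP//B3LYP-D3(BJ)/ma-def2-SVP (with p functions on hydrogen) in a conductor-like polarizable continuum model of dimethyl sulfoxide lies 8.1 kcal/mol over the calculated value.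

The same saddle point also carries a barrier in electronic energy above the complex of the two partners at ωB97M-V/def2-TZVP//B3LYP-D3(BJ)/ma-def2-SVP (with p functions on hydrogen) in a conductor-like polarizable continuum model of dimethyl sulfoxide that comes to 10.5 kcal/mol. How far apart do the two counts lie? Counted from the complex of the two partners the barrier in electronic energy at B3LYP-D3(BJ)/ma-def2-SVP (with p functions on hydrogen) in a conductor-like polarizable continuum model of dimethyl sulfoxide is 4.9 kcal/mol higher than counted from the separated molecules. One caution: in a basis of this size each partner borrows the other's basis functions once the two are close, which lowers the complex and the transition state by a few kcal/mol against the separated molecules (basis-set superposition).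

Next comes the method used for the energy. With the saddle point and the minima on both sides kept as optimised at B3LYP-D3(BJ)/ma-def2-SVP (with p functions on hydrogen), the barrier in electronic energy above the separated molecules in a conductor-like polarizable continuum model of dimethyl sulfoxide comes to 2.4 kcal/mol at B3LYP-D3(BJ)/ma-def2-SVP (with p functions on hydrogen), 4.4 kcal/mol at B3LYP-D3(BJ)/def2-TZVP, 5.6 kcal/mol at M06-2X/def2-TZVP and 5.9 kcal/mol at ωB97M-V/def2-TZVP.

The surroundings of the molecules come last, in three comparisons. Going from the gas phase to a conductor-like polarizable continuum model of dichloromethane at B3LYP-D3(BJ)/ma-def2-SVP (with p functions on hydrogen), both on the geometries optimised in a conductor-like polarizable continuum model of dimethyl sulfoxide, in electronic energy, raises the barrier, counted from the separated molecules, by 11.9 kcal/mol. Likewise, going from the gas phase to a conductor-like polarizable continuum model of dimethyl sulfoxide at B3LYP-D3(BJ)/ma-def2-SVP (with p functions on hydrogen), both on the geometries optimised in a conductor-like polarizable continuum model of dimethyl sulfoxide, in electronic energy, raises the barrier, counted from the separated molecules, by 13.2 kcal/mol. Once again, going from the gas phase to a conductor-like polarizable continuum model of water at B3LYP-D3(BJ)/ma-def2-SVP (with p functions on hydrogen), both on the geometries optimised in a conductor-like polarizable continuum model of dimethyl sulfoxide, in electronic energy, raises the barrier, counted from the separated molecules, by 13.3 kcal/mol.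

That leaves the place where the step leads. The path ends with a -9.0 kcal/mol reaction energy in electronic energy between the minima at the two ends of the path at ωB97M-V/def2-TZVP//B3LYP-D3(BJ)/ma-def2-SVP (with p functions on hydrogen) in a conductor-like polarizable continuum model of dimethyl sulfoxide. Its minima also show a -5.1 kcal/mol reaction energy in electronic energy between the minima at the two ends of the path at B3LYP-D3(BJ)/ma-def2-SVP (with p functions on hydrogen) in a conductor-like polarizable continuum model of dimethyl sulfoxide. The two sides show a -13.6 kcal/mol reaction energy in electronic energy between the separate, relaxed molecules of the two sides at ωB97M-V/def2-TZVP//B3LYP-D3(BJ)/ma-def2-SVP (with p functions on hydrogen) in a conductor-like polarizable continuum model of dimethyl sulfoxide. The blind forecast of -8.0 kcal/mol for the reaction energy in electronic energy between the separate, relaxed molecules of the two sides at ωB97M-V/def2-TZVP//B3LYP-D3(BJ)/ma-def2-SVP (with p functions on hydrogen) in a conductor-like polarizable continuum model of dimethyl sulfoxide lies 5.6 kcal/mol over the calculated value.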